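`COC(OC)[n:2]1[n:8][c:5](-c2ccccc2)[o:4][c:1]1=O`

Notes to self: read the drawing before anything else. The five-membered ring runs N2, N8, C5, O4, C1. N2 carries the dimethoxymethyl group, with its two methoxy groups on the one carbon next to the ring. C5 carries the phenyl ring. C1 carries the exocyclic carbonyl oxygen and sits between O4 and N2. N8 has no substituent and is joined to N2 and C5. The drawn step is `COC(OC)[n:2]1[n:8][c:5](-c2ccccc2)[o:4][c:1]1=O>>COC(OC)[N-:2][N+:8]#[C:5]c1ccccc1.O=[C:1]=[O:4]`.

As drawn, from left to right, this step is a loss of carbon dioxide from a 1,3,4-oxadiazol-2(3H)-one to a nitrile imine.

Two ring bonds break, C5-O4 and N2-C1. So C1, O4 and the carbonyl oxygen leave as carbon dioxide, and N2, N8 and C5 remain as a chain with the phenyl ring at one end and the dimethoxymethyl group at the other. As drawn, N2 ends up with the negative formal charge and N8 with the positive one.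

What would one expect from this? The forecaster judged the ring a stable heterocycle and the nitrile imine a high-energy dipole, so it expected an uphill step and a late transition state. The forecaster argued that rings of this kind would give up carbon dioxide only on strong heating, and it judged the barrier from that. The forecaster pictured N8 pushing into C5 and expelling O4. The N2 lone pair should stay delocalized into the carbonyl at C1, and that should make N2-C1 let go less readily. C5-O4 should lengthen first, with N2-C1 following in the same motion. It expected no intermediate and one continuous stage through a single transition state.

Now the path itself, from the reactant end. The bond orders are of Wiberg's kind, in the IAO basis. Throughout, energies are given in electronic energy at B3LYP-D3(BJ)/def2-SVP in the gas phase, unless something else is named, and a barrier is counted from the minimum at the reactant end of the path.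

Look at O4 on C5 and N2 on C1: at 25% of the stretch of the path in which the bonds change the electronic energy at B3LYP-D3(BJ)/def2-SVP in the gas phase is 40.5 kcal/mol above the minimum at the reactant end of the path, with C5-O4 at 1.94 Å (bond order 0.57), N2-C1 at 1.47 Å (0.92).

Where does the transition state lie? The transition state lies at 53% of the stretch of the path in which the bonds change. The blind forecast that the transition state would be late holds: judged by how far the bond changes have come, the transition state is late.

In the calculation the climb comes out as a 52.1 kcal/mol barrier in electronic energy above the minimum at the reactant end of the path at B3LYP-D3(BJ)/def2-SVP in the gas phase. Beside it stands a 57.1 kcal/mol barrier in electronic energy above the minimum at the reactant end of the path at ωB97M-V/def2-TZVP//B3LYP-D3(BJ)/def2-SVP in the gas phase. The blind forecast of 38.0 kcal/mol for the barrier in electronic energy above the minimum at the reactant end of the path at B3LYP-D3(BJ)/def2-SVP in the gas phase lies 14.1 kcal/mol under the calculated value.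

Do C5-O4 and N2-C1 change together or one after the other? The blind forecast that C5-O4 would change before N2-C1 along the path holds: along the path N2-C1 lags behind C5-O4. Bond by bond, C5-O4 is half changed at 27% of the stretch of the path in which the bonds change, and N2-C1 is half changed at 55% of that stretch. At the saddle point itself, at the transition state, C5-O4 is further along than N2-C1. The blind forecast that the path would run in one stage holds: along the path the bonds change in one stage.

Same two bonds again, C5-O4 and N2-C1: at 99% of the stretch of the path in which the bonds change the electronic energy at B3LYP-D3(BJ)/def2-SVP in the gas phase is 44.3 kcal/mol above the minimum at the reactant end of the path, with C5-O4 at 2.94 Å (bond order 0.01), N2-C1 at 2.29 Å (0.11).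

The point at 99% of that stretch is not the path's end: its energy stands 6.9 kcal/mol above the minimum at the product end of the path. The calculation gives a reaction energy in electronic energy between the minima at the two ends of the path at B3LYP-D3(BJ)/def2-SVP in the gas phase that comes to 37.4 kcal/mol.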